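How high is the barrier for this step? Begin with the drawing.

`C[S@@+]([O-])c1sc(Cl)c2c1[C:1](=[O:3])CCC2.[RuH2:5]<-1<-2(<-[P](C)(CC[NH:6]2CC[P]1(C)C)C)<-[C-]#[O+]>>C[S@@+]([O-])c1sc(Cl)c2c1[C@H:1]([O-:3])CCC2.[RuH+:5]<-1<-2(<-[P](C)(CC[NH:6]2CC[P]1(C)C)C)<-[C-]#[O+]`

What happens here is the shift of a hydride from a pincer complex of ruthenium to a carbonyl group, as far as the ion pair. In the starting complex Ru5 holds carbon monoxide and an amine pincer with two dimethylphosphino arms, and H5 shares Ru5 with a second hydride. Ru5 also bonds N6, which carries H6. As drawn, C1-H5 forms while Ru5-H5 breaks. The neural network potential OrbMol v2 yielded both geometries and energies. The two drawn molecules lie together as a single complex at the start. The ketone at C1-O3 belongs to a ring fused to an aromatic sulfur ring, which carries a chlorine and a sulfoxide.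

The forecaster was given the drawing, the kind of step, the method and a note on the starting form, and no number. The forecaster reasoned that H5, sitting opposite the other hydride, was unusually loose and strongly hydridic, with the electron-rich phosphine arms adding further push and the carbon monoxide withdrawing only modestly. It judged the ketone activated as well, the chlorine and the strongly withdrawing sulfoxide outweighing the calming effect of the aromatic ring, which made C1 a good acceptor. It expected H6 to hydrogen-bond to O3 as charge built there, and took this contact as the main support for the developing alkoxide. It reasoned that separating charge in the gas phase cost energy, yet judged that the partners stayed in contact, the cationic metal fragment and the alkoxide held together through the strengthened hydrogen bond. From this the forecaster expected a low barrier and a modestly uphill product. It placed the saddle point somewhat past the midpoint, with a shallow well after it, H5 stretched on the metal and C1-H5 still long.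

Turn now to what the calculation found, with the distances first. At the top C1-H5 is 1.59 Å. For C1-H5 at the saddle the forecast stood at 1.60 Å, 0.01 Å too long. Ru5-H5 is 1.75 Å at the top. The guess for Ru5-H5 at the saddle, 1.85 Å, came out 0.10 Å too long. At the top the angle Ru5-H5-C1 comes to 148°. O3-C1 measures 1.26 Å at the top. Ru5-N6 reads 2.19 Å at the top. At the top O3···H6 comes to 2.14 Å, and at the top N6-H6 stands at 1.02 Å. The angle N6-H6-O3 is 133° at the top. H6 stays on N6, and at the end it holds O3 in an ion pair, and its own move was not followed.

Then the energies. OrbMol v2 imitates ωB97M-V/def2-TZVPD, and a small network trained at this level on like steps corrected the electronic energies. Zero-point energy is missing from the electronic energies, and a hydrogen moves in this step. Values are gas-phase electronic energy, counted from the starting form. The step passes a saddle point 5.4 kcal/mol above the start. The barrier is counted from one conformer and arrangement of the partners, and a lower one may exist. For the barrier the forecast was 9.0 kcal/mol, 3.6 kcal/mol too high. The step ends 2.9 kcal/mol above its start. On end minus start the forecaster said 4.0 kcal/mol, which is 1.1 kcal/mol too high. The finish faces a barrier of 2.5 kcal/mol for the way back. One barrier of the step, forward or back, is near the method's error. At the end H5 still bridges to Ru5, a contact that is not drawn. No bond lengths are given for the start and the end, as too few were checked. The remaining steps of the cycle were not computed.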